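Exam question: how high does the barrier of the step below come out at three levels of theory, with the geometries found at one of them?

In the six-membered ring of `C[C:3]1=[CH:2][CH:1]=[C:9](C(F)(F)F)[CH2:10][CH2:11]1`, C10 and C11 are the two saturated ring carbons. They are neighbours in the ring, with H10 on C10 and H11 on C11. C10 stands next to C9, which bears the trifluoromethyl group, and C11 stands next to C3, which bears the methyl group. The ring also holds the drawn double bonds C3-C2 and C1-C9. In `N#C/[CH:4]=[CH:8]\C#N`, C4 and C8 are joined by a double bond, and each of them bears one cyano group. The reaction as drawn is `C[C:3]1=[CH:2][CH:1]=[C:9](C(F)(F)F)[CH2:10][CH2:11]1.N#C/[CH:4]=[CH:8]\C#N>>C[c:3]1[cH:2][cH:1][c:9](C(F)(F)F)[cH:10][cH:11]1.N#C[CH2:4][CH2:8]C#N`.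

Reading across the arrow, H10 leaves C10 for C4, and H11 leaves C11 for C8. Two bonds break, H10-C10 and C11-H11, and two bonds form, H10-C4 and H11-C8. C4-C8 drops to a single bond, and the six-membered ring comes out as a benzene ring carrying the same two groups. The step drawn here, read from left to right, is a transfer of two hydrogens from a dihydroarene to an alkene, drawn as one step.

The saddle point and the minima on both sides were optimised at B3LYP-D3(BJ)/def2-SVP, and the other two levels are single points on those geometries. How high is the barrier at the level of the geometries? What do M06-2X/6-311+G(d,p) and ωB97X-D/def2-TZVP give? How far does each of their barriers stand from that first one?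

Unless something else is named, an energy here is an electronic energy at B3LYP-D3(BJ)/def2-SVP in the gas phase and a barrier is counted from the separated molecules. For this hydrogen transfer the calculation finds a 19.4 kcal/mol barrier at B3LYP-D3(BJ)/def2-SVP in the gas phase, in electronic energy, above the separated molecules. The first single point yields a 27.9 kcal/mol barrier at M06-2X/6-311+G(d,p)//B3LYP-D3(BJ)/def2-SVP in the gas phase, in electronic energy, above the separated molecules. The second single point yields a 28.1 kcal/mol barrier at ωB97X-D/def2-TZVP//B3LYP-D3(BJ)/def2-SVP in the gas phase, in electronic energy, above the separated molecules.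

Now the reaction energies. From the optimised structures themselves comes a reaction energy of -34.5 kcal/mol at B3LYP-D3(BJ)/def2-SVP in the gas phase, in electronic energy, between the separate, relaxed molecules of the two sides. The first single point returns a reaction energy of -36.5 kcal/mol at M06-2X/6-311+G(d,p)//B3LYP-D3(BJ)/def2-SVP in the gas phase, in electronic energy, between the separate, relaxed molecules of the two sides. The second single point returns a reaction energy of -36.2 kcal/mol at ωB97X-D/def2-TZVP//B3LYP-D3(BJ)/def2-SVP in the gas phase, in electronic energy, between the separate, relaxed molecules of the two sides.

That leaves the shifts of the barrier, taken in the same order of levels. For the first single point, going from B3LYP-D3(BJ)/def2-SVP to M06-2X/6-311+G(d,p)//B3LYP-D3(BJ)/def2-SVP, in electronic energy in the gas phase, raises the barrier, counted from the separated molecules, by 8.5 kcal/mol. For the second, going from B3LYP-D3(BJ)/def2-SVP to ωB97X-D/def2-TZVP//B3LYP-D3(BJ)/def2-SVP, in electronic energy in the gas phase, raises the barrier, counted from the separated molecules, by 8.7 kcal/mol.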